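`C1CC1[C:2]#[N+:4][O-:6].C[C:3]#[CH:1]`

What happens when these two molecules meet, and how high is the barrier on the way?

Look at the drawing first, where a cyclopropyl group sits on C2 and a methyl group sits on C3: `C1CC1[C:2]#[N+:4][O-:6].C[C:3]#[CH:1]>>C[c:3]1[c:2](C2CC2)[n:4][o:6][cH:1]1`. Partner A is `[O-:6][N+:4]#[C:2]C1CC1`, which bears C2, N4 and O6, and partner B is `[CH:1]#[C:3]C`, which bears C1 and C3. On the left, C2 is triply bonded to N4, N4 carries the positive formal charge and O6 carries the negative one. In the alkyne, C3 is triply bonded to C1, and C1 carries a hydrogen and no other group. Two bonds form, C2-C3 and O6-C1. The new ring holds C1, C3, C2, N4 and O6, which makes five atoms, and the cyclopropyl and methyl groups stay on their carbons.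

The step drawn here, read from left to right, is a 1,3-dipolar cycloaddition of a nitrile oxide to an alkyne.

Here is what one would expect from the structures alone. The forecaster reasoned that C2 is the electrophilic end of the dipole and that O6 is its nucleophilic end. It reasoned, probably mistakenly, that the methyl group should leave C3 richer in electrons and that C1 should be the more electrophilic carbon; the usual polarity of such an alkyne is the reverse. The forecaster concluded that joining C2 to C3 and O6 to C1 is the less natural pairing, which follows from the usual polarity but not from the one it had stated, and that the barrier should lie above what a natural pairing would need. The forecaster assumed that the dipole carbon has the larger orbital coefficient and that the carbon-carbon bond is the stronger one being made. C2-C3 should therefore run ahead of O6-C1 at the transition state, with the shorter distance and the higher bond order.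

Now let us go to the saddle point itself. The path runs in one stage. There the reacting atoms form a ring of five atoms, and the optimised structure has 2.24 Å for C2-C3 and 2.30 Å for O6-C1 at the transition state. Take the carbon-carbon distance: the forecast of 2.20 Å for C2-C3 came out 0.04 Å too short, which counts as a hit. The forecast of 2.42 Å for O6-C1 came out 0.12 Å too long, which counts as a hit. The finished ring has C2-C3 measuring 1.44 Å at the product end of the path and O6-C1 measuring 1.34 Å.

Distances alone leave open how much bonding exists at the saddle point, so we turn to bond orders. By bond order is meant the Wiberg bond order in the IAO basis, by charge the IAO charge, at B3LYP-D3(BJ)/def2-SVP. The optimised structure carries a bond order of 0.26 for C2-C3 at the transition state and a bond order of 0.21 for O6-C1. C2-C3 has covered 21% of the way to its product bond order, and O6-C1 has covered 18% of the way to its product bond order. On the relative progress of the pair, the blind forecast that C2-C3 would be further along than O6-C1 at the transition state does not hold: at the transition state, C2-C3 and O6-C1 are about equally far along. On average the two forming bonds stand at 20% of their change in bond order at the transition state, and the transition state is early. The bonds inherited from the partners stand at a bond order of 1.41 for N4-O6 at the transition state, a bond order of 2.10 for C2-N4 and a bond order of 2.60 for C3-C1.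

With the geometry settled, we can ask how high the climb is. The level is ωB97M-V/def2-TZVP//B3LYP-D3(BJ)/def2-SVP in the gas phase, the energies are given in free energy (harmonic, 1 atm) and a barrier is counted from the complex of the two partners, unless something else is named. The calculation arrives at a 23.7 kcal/mol barrier above the complex of the two partners, in free energy (harmonic, 1 atm) at ωB97M-V/def2-TZVP//B3LYP-D3(BJ)/def2-SVP in the gas phase. The blind forecast of 17.5 kcal/mol for the barrier in free energy (harmonic, 1 atm) above the complex of the two partners at ωB97M-V/def2-TZVP//B3LYP-D3(BJ)/def2-SVP in the gas phase came out 6.2 kcal/mol too low.

What does it cost, in electronic energy, to bend each partner into its shape at the saddle point? The electronic distortion energy of partner B at B3LYP-D3(BJ)/def2-SVP in the gas phase, 6.7 kcal/mol, is smaller than that of partner A, 17.6 kcal/mol. Against those costs stands an electronic interaction energy of -12.1 kcal/mol between the two distorted partners at the transition state at B3LYP-D3(BJ)/def2-SVP in the gas phase.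

Where does the step end? Closing the ring brings a reaction energy that comes to -69.7 kcal/mol between the minima at the two ends of the path, in free energy (harmonic, 1 atm) at ωB97M-V/def2-TZVP//B3LYP-D3(BJ)/def2-SVP in the gas phase.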